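`CC(C)N1C(=O)[CH:3]=[CH:9]C1=O.C[C:1](=[O:10])[O:8][OH:4]`

Let us start at the alkene of the imide ring. C3 and C9 share the double bond, and each carries one hydrogen and one ring carbonyl group. The imide ring has five atoms, with an isopropyl group on its nitrogen. The second molecule is a peracid: O4 carries H4 and is joined to O8, and O8 sits on C1, which bears the carbonyl oxygen O10 and a methyl group.

We write the step on the board: `CC(C)N1C(=O)[CH:3]=[CH:9]C1=O.C[C:1](=[O:10])[O:8][OH:4]>>CC(C)N1C(=O)[C@H:3]2[C@@H:9](C1=O)[O:4]2.C[C:1]([OH:10])=[O:8]`. As drawn, from left to right, this step is an epoxidation of an alkene by a peracid (the Prilezhaev reaction). C3-O4 and C9-O4 form, O4-O8 and O4-H4 break, and H4-O10 forms. C3-C9 drops to a single bond, C1-O10 drops to a single bond, and O8-C1 rises to a double bond.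

What should we look for from the structures alone? The forecaster pictured the double bond as the nucleophile in this attack. It reasoned that the two flanking carbonyl groups withdraw electron density from that bond. Such a double bond should react more slowly than a simple alkene, and its barrier should sit above that of an unactivated olefin. The forecaster reasoned that the step would trade the weak O4-O8 bond and the carbon-carbon pi bond for two strong carbon-oxygen bonds and a strong H4-O10 bond. That exchange should run downhill. It expected the lost conjugation and the new three-membered ring to trim the energy released.

Now we turn to the calculation. The setting, unless another is named: electronic energy, ωB97M-V/def2-TZVP//B3LYP-D3(BJ)/def2-SVP, the gas phase, with a barrier measured from the separated molecules. The climb to the saddle point comes out as a barrier of 29.3 kcal/mol at ωB97M-V/def2-TZVP//B3LYP-D3(BJ)/def2-SVP in the gas phase, in electronic energy, above the separated molecules. The blind forecast of 24.0 kcal/mol for the barrier in electronic energy above the separated molecules at ωB97M-V/def2-TZVP//B3LYP-D3(BJ)/def2-SVP in the gas phase was 5.3 kcal/mol too low.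

The other starting point is the complex that the two partners form. That zero gives a barrier of 36.8 kcal/mol at ωB97M-V/def2-TZVP//B3LYP-D3(BJ)/def2-SVP in the gas phase, in electronic energy, above the complex of the two partners. We also ask how far apart the two zeros lie. Counted from the complex of the two partners the barrier in electronic energy at B3LYP-D3(BJ)/def2-SVP in the gas phase is 10.6 kcal/mol higher than counted from the separated molecules. Keep basis-set superposition in mind: with a double-zeta basis, partners that sit close use each other's basis functions, so the complex and the saddle point both come out a few kcal/mol too low relative to the separated molecules.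

Next we keep the structures and change the level. Level after level on the same structures (the saddle point and the minima on both sides, from B3LYP-D3(BJ)/def2-SVP), the barrier in electronic energy above the separated molecules in the gas phase reads 17.2 kcal/mol at B3LYP-D3(BJ)/def2-SVP, 20.9 kcal/mol at B3LYP/6-31G(d), 16.8 kcal/mol at B3LYP-D3(BJ)/6-31G(d), 20.2 kcal/mol at PBE0-D3(BJ)/def2-SVP and 29.3 kcal/mol at ωB97M-V/def2-TZVP. Now we take each shift in turn. To begin, set against B3LYP-D3(BJ)/def2-SVP, B3LYP/6-31G(d)//B3LYP-D3(BJ)/def2-SVP raises the barrier, counted from the separated molecules, by 3.7 kcal/mol; both barriers are in electronic energy in the gas phase. Next, set against B3LYP-D3(BJ)/def2-SVP, B3LYP-D3(BJ)/6-31G(d)//B3LYP-D3(BJ)/def2-SVP moves the barrier, counted from the separated molecules, by 0.4 kcal/mol: the two values count as about the same; both barriers are in electronic energy in the gas phase. Then, set against B3LYP-D3(BJ)/def2-SVP, PBE0-D3(BJ)/def2-SVP//B3LYP-D3(BJ)/def2-SVP raises the barrier, counted from the separated molecules, by 3.0 kcal/mol; both barriers are in electronic energy in the gas phase.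

We add the continuum media last. The barrier, counted from the separated molecules, moves by 0.5 kcal/mol on the way from the gas phase into a conductor-like polarizable continuum model of acetonitrile, at B3LYP-D3(BJ)/def2-SVP, in electronic energy: the two values count as about the same. With the second model, the barrier, counted from the separated molecules, moves by 0.0 kcal/mol on the way from the gas phase into the SMD (solvation model based on density) continuum model of acetonitrile, at B3LYP-D3(BJ)/def2-SVP, in electronic energy: the two values count as about the same. Moving to the other solvent, the barrier, counted from the separated molecules, moves by 0.2 kcal/mol on the way from the gas phase into a conductor-like polarizable continuum model of toluene, at B3LYP-D3(BJ)/def2-SVP, in electronic energy: the two values count as about the same. With its second model, the barrier, counted from the separated molecules, moves by 0.6 kcal/mol on the way from the gas phase into the SMD (solvation model based on density) continuum model of toluene, at B3LYP-D3(BJ)/def2-SVP, in electronic energy: the two values count as about the same.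

Now we follow the step to its end. The path closes with a reaction energy of -43.8 kcal/mol at ωB97M-V/def2-TZVP//B3LYP-D3(BJ)/def2-SVP in the gas phase, in electronic energy, between the minima at the two ends of the path. The geometry's own level gives a reaction energy of -42.4 kcal/mol at B3LYP-D3(BJ)/def2-SVP in the gas phase, in electronic energy, between the minima at the two ends of the path. The free molecules show a reaction energy of -43.7 kcal/mol at ωB97M-V/def2-TZVP//B3LYP-D3(BJ)/def2-SVP in the gas phase, in electronic energy, between the separate, relaxed molecules of the two sides. The blind forecast of -52.0 kcal/mol for the reaction energy in electronic energy between the separate, relaxed molecules of the two sides at ωB97M-V/def2-TZVP//B3LYP-D3(BJ)/def2-SVP in the gas phase was 8.3 kcal/mol too low.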